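This molecule carries a benzene ring, a piperidine ring and a pyrrolidine ring, strung in a line: `N1(C([N:1]([CH:5]2[CH2:6][CH2:4][N:7]([CH2:3][CH2:2]2)S(=O)(c2ccc(C(C)(C)C)cc2)=O)C)=O)CCCC1`. A sulfonyl group joins the benzene ring to the piperidine nitrogen N7, and a tert-butyl group sits on the benzene ring at the position opposite the sulfonyl group. Across the piperidine ring from N7, C5 holds N1, which bears a methyl group and a carbonyl group. That carbonyl carbon is bonded to the pyrrolidine nitrogen, and the whole link is a urea. Coordinates and energies were taken from OrbMol v2, which is a neural network potential. The part that moves is the ring path C6-C4-N7-C3-C2-C5, with the sulfonyl group riding on N7 and the urea riding on C5. The motion is a piperidine ring leaving its chair. The carbons C3 and C2 lie along one side of the ring, C4 and C6 along the other, and all four carry only hydrogens.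

The drawing leaves the shape open, and I put it to you as questions. Which chair does the ring start from, with N1 axial or equatorial? What shape does it reach? How much does the ring pucker along the way, and what happens at N7 under its sulfonyl group? How high is the top, and where does the end lie? Does the step reach the other chair?

The chair is the one in which N1 on C5 is equatorial. The ring sets out as a chair and finishes as a twist-boat. The total pucker of the ring reads 0.53 Å at the top, against 0.55 Å in the chair and 0.75 Å in the twist-boat. The sum of the three bond angles at N7 goes from about 355° in the chair to 357° at the top and to about 345° in the twist-boat. The measure is gas-phase electronic energy, from the first minimum, where nothing else is named. The ring crosses a saddle point 9.9 kcal/mol above the start in electronic energy and faces a free energy barrier of 9.6 kcal/mol at 298 K (low modes after Grimme). One starting conformer underlies the barrier. The second minimum sits 4.2 kcal/mol above the first in electronic energy. The potential was trained to match ωB97M-V in def2-TZVPD. The twist-boat sits behind 5.7 kcal/mol in electronic energy for the reverse step. In free energy at 298 K the end lies at 4.1 kcal/mol against the start. The step ends before the other chair, which was not computed.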